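Groups at the reacting atoms, read off `C/[N+:9]([CH2-:3])=[CH:7]/C#N.N#CC[CH:8]=[CH2:5]>>C[N:9]1[CH2:3][CH2:5][C@@H:8](CC#N)[C@@H:7]1C#N`: a cyano group on C7, a cyanomethyl group on C8, and a methyl group on N9, which stands between C3 and C7. The step drawn here, read from left to right, is a 1,3-dipolar cycloaddition of an azomethine ylide to an alkene.

The ylide `C/[N+:9]([CH2-:3])=[CH:7]/C#N` is an open-chain molecule with two formal charges: plus on N9, minus on C3, which is a methylene end. N9 is double-bonded to C7, and C7 carries one hydrogen beside its cyano group. The alkene `N#CC[CH:8]=[CH2:5]` has its double bond at the end of the chain: C5 is a methylene end with two hydrogens, and C8 carries one hydrogen and the cyanomethyl group. The product `C[N:9]1[CH2:3][CH2:5][C@@H:8](CC#N)[C@@H:7]1C#N` is a neutral pyrrolidine, a five-membered ring of four carbons and one nitrogen. Going round it, the ring runs N9, C3, C5, C8, C7 and back to N9. Two bonds are new on the product side: C7-C8 and C3-C5. C8-C5 drops to a single bond, and the carbon-nitrogen double bond of the ylide becomes a single bond as well. Both formal charges are gone from N9 and C3. C7 and C8 are stereocentres in the product, each with one hydrogen.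

All energies are electronic energies in the gas phase; only the level of the energy changes: the geometries are those of B3LYP-D3(BJ)/def2-SVP; reaction energies are differences between the separate, relaxed molecules of the two sides. The reaction energy of this step is -58.7 kcal/mol at B3LYP-D3(BJ)/def2-SVP, -52.0 kcal/mol at B3LYP-D3(BJ)/def2-TZVP; the shift is +6.7 kcal/mol. For this class (449 counted steps), the same change of level shifts the reaction energy by +6.7 kcal/mol in the median, by +5.9 kcal/mol to +8.0 kcal/mol in eight of ten; this step is among those counted and lies inside that span. With a further step of this class in hand, the estimate of the reaction energy at B3LYP-D3(BJ)/def2-TZVP is the value at B3LYP-D3(BJ)/def2-SVP plus 6.7 kcal/mol, give or take 1.3 kcal/mol, as far as that span reaches from the median; what the margin covers is the shift's spread among the counted steps, not the error of either level. Worked on this step, -58.7 kcal/mol plus 6.7 kcal/mol makes -52.0 kcal/mol: the value at B3LYP-D3(BJ)/def2-TZVP, to the tenth. This step's reaction energy is better taken from ωB97M-V/def2-TZVP, which on the same geometries gives -64.9 kcal/mol.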